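I start with the bonds, and I read them off the reaction as drawn: `CO[C:2](=[CH2:1])[N-:9][N+:5]#[C:8]CC(C)C>>CO[C:2]1=[N:9][N:5]=[C:8](CC(C)C)[CH2:1]1`. C8-C1 forms. It is the one new bond, and nothing is drawn as breaking. I walk along the chain to check this. C1 is the methylene end of the vinyl unit. C2 carries the methoxy group. N9 bears the formal negative charge and N5 the formal positive one. C8 carries the alkyl chain. The drawing changes around the new bond. C2-C1 drops to a single bond. N9-C2 rises to a double bond. C8-N5 is triple on the left and double on the right. The chain C1, C2, N9, N5, C8 closes on itself. The product is a five-membered ring with no formal charges.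

The step drawn here, read from left to right, is a 1,5-electrocyclisation of an N-vinyl nitrile imine.

Three things are open. How high is the saddle point? How far does that number move from one level to another? Where does the step end in energy?

I need a convention before I quote anything. The setting, unless another is named: electronic energy, ωB97M-V/def2-TZVP//B3LYP-D3(BJ)/def2-SVP, the gas phase, with a barrier measured from the reactant at its lowest located minimum. I take the barrier itself now. The calculation gives a barrier of 13.8 kcal/mol in electronic energy above the reactant at its lowest located minimum at ωB97M-V/def2-TZVP//B3LYP-D3(BJ)/def2-SVP in the gas phase. I keep the geometries and swap the level. Level after level on the same structures (the saddle point and the minima on both sides, from B3LYP-D3(BJ)/def2-SVP), the barrier in electronic energy above the reactant at its lowest located minimum in the gas phase reads 17.2 kcal/mol at B3LYP-D3(BJ)/def2-SVP, 17.2 kcal/mol at M06-2X/6-31G(d), 15.6 kcal/mol at ωB97X-D/def2-TZVP and 13.8 kcal/mol at ωB97M-V/def2-TZVP. The computed shifts come one at a time. Set against B3LYP-D3(BJ)/def2-SVP, M06-2X/6-31G(d)//B3LYP-D3(BJ)/def2-SVP moves the barrier, counted from the reactant at its lowest located minimum, by 0.0 kcal/mol: the two values count as about the same; both barriers are in electronic energy in the gas phase. One comparison of that kind remains. Set against B3LYP-D3(BJ)/def2-SVP, ωB97X-D/def2-TZVP//B3LYP-D3(BJ)/def2-SVP lowers the barrier, counted from the reactant at its lowest located minimum, by 1.6 kcal/mol; both barriers are in electronic energy in the gas phase.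

I move on to the end of the path. The step shows a reaction energy that comes to -44.0 kcal/mol in electronic energy between the minima at the two ends of the path at B3LYP-D3(BJ)/def2-SVP in the gas phase. It also shows a reaction energy that comes to -54.8 kcal/mol in electronic energy between the minima at the two ends of the path at ωB97M-V/def2-TZVP//B3LYP-D3(BJ)/def2-SVP in the gas phase.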